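Let us start with what is drawn on the board. The reactant is `O=[S:2]1(=O)[CH2:6][CH:3]=[C:9](c2ccccc2F)[CH2:7]1`, a five-membered ring. Sulfur S2 carries two oxygens and is bonded to two methylene carbons, C6 and C7. C6 is joined to C3, which bears one hydrogen, and C7 is joined to C9, which bears the fluorophenyl ring. The drawn double bond sits between C3 and C9. On the product side we have `O=[S:2]=O` and the diene `[CH2:6]=[CH:3][C:9](=[CH2:7])c1ccccc1F`. To get there, C6-S2 breaks and C7-S2 breaks. C6-C3 rises to a double bond, C9-C7 rises to a double bond, and C3-C9 drops to a single bond. The two ends of the carbon chain differ in what stands next to them: the aryl group is next to C7 and one carbon further from C6.

What would someone say who sees only these drawings? The forecaster pictured a single pericyclic passage in which both bonds to sulfur lengthen, so it expected one stage and no intermediate. The forecaster reasoned that two carbon-sulfur bonds are traded for the conjugation of the diene, so the step should cost energy. From that it expected a late transition state, with both bonds to sulfur already long. For the barrier the forecaster thought of the value for rings of this kind without substituents, and it expected the aryl group on C9 to take a little off. On the sequence the forecaster argued that stretching C6-S2 would spread allylic character over C6, C3 and C9, with its terminus on the aryl-bearing carbon. Stretching C7-S2 would, it thought, leave the aryl group at the centre of the allyl unit. It therefore expected C6-S2 to go before C7-S2.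

Now we walk along the computed path, and two conventions go on the board beforehand. For the energies, energies are given in electronic energy at B3LYP-D3(BJ)/def2-SVP in the gas phase, unless something else is named, and a barrier is counted from the minimum at the reactant end of the path. For the bonds, by bond order is meant the Wiberg bond order in the IAO basis, by charge the IAO charge.

We begin at the reactant end and look at the two bonds to sulfur: 2% into the stretch of the path in which the bonds change, the electronic energy at B3LYP-D3(BJ)/def2-SVP in the gas phase stands at 6.4 kcal/mol above the minimum at the reactant end of the path; C6-S2 is 1.89 Å long (bond order 0.70), C7-S2 is 1.86 Å long (0.71).

Next we ask where the top of the profile lies. In the calculation, the transition state comes at 48% of the stretch of the path in which the bonds change. Regarding its position, the blind forecast that the transition state would be late does not hold: judged by how far the bond changes have come, the transition state is central.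

How high is that top? Along this path we find a barrier in electronic energy above the minimum at the reactant end of the path at B3LYP-D3(BJ)/def2-SVP in the gas phase that comes to 20.2 kcal/mol. A single-point energy on the same geometries yields a barrier in electronic energy above the minimum at the reactant end of the path at ωB97M-V/def2-TZVP//B3LYP-D3(BJ)/def2-SVP in the gas phase that comes to 34.0 kcal/mol. The blind forecast of 32.0 kcal/mol for the barrier in electronic energy above the minimum at the reactant end of the path at B3LYP-D3(BJ)/def2-SVP in the gas phase was 11.8 kcal/mol too high.

What about the pace of each bond to sulfur? For the one at the methylene next to C3, C6-S2 is half changed at 40% of the stretch of the path in which the bonds change. For the one at the methylene next to C9, C7-S2 is half changed at 51% of that stretch. Turning to the sequence: the blind forecast that C6-S2 would change before C7-S2 along the path has the numbers leaning in its favour: they put C6-S2 ahead, though not by enough on every measure for a firm call.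

As to the shape of the profile, the forecast that the path would run in one stage holds: the path has a single stage.

Finally we go to the product end and look once more at how S2 stands to its two former neighbours: 100% into the stretch of the path in which the bonds change, the electronic energy at B3LYP-D3(BJ)/def2-SVP in the gas phase stands at 9.0 kcal/mol above the minimum at the reactant end of the path; C6-S2 is 2.98 Å long (bond order 0.04), C7-S2 is 2.73 Å long (0.09).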